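`CC(=O)[C:6]1=[CH:4][C@H:9](C)[S:1](=O)(=O)[CH2:7]1>>CC(=O)[C:6](/[CH:4]=[CH:9]/C)=[CH2:7].O=[S:1]=O`

`C[C:6]1=[CH:4][C@@H:9](C)[S:1](=O)(=O)[CH2:7]1>>C[C:6](/[CH:4]=[CH:9]/C)=[CH2:7].O=[S:1]=O`

One class holds both reactions shown: taken from left to right as drawn, either one is a cheletropic loss of sulfur dioxide from a 3-sulfolene to a diene.

One group is all that changes between the two structures: the acetyl member carries an acetyl group on C6 where the methyl member carries a methyl group. On the left-hand side of each reaction stands one molecule, a five-membered ring of four carbons and one sulfur, with two oxygens on the sulfur and one double bond in the ring. On the right-hand side stand two molecules: sulfur dioxide and an open-chain diene. Around the ring the atoms run S1, C7, C6, C4, C9 and back to S1, with the double bond at C4-C6. Two bonds break, C9-S1 and C7-S1, and S1 ends up in the sulfur dioxide, bonded to neither carbon. C9-C4 rises to a double bond, and C6-C7 rises to a double bond. C4-C6 drops to a single bond. The changed group sits directly on C6, an atom whose bonds change: on the left-hand side on the ring carbon between C7 and C4, on the right-hand side on the diene carbon joined to those same two atoms.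

Lower means more negative or less positive, and a lower member is named only where the two differ by more than 1.0 kcal/mol; a reaction energy is, for both members, the difference between the separate, relaxed molecules of the two sides, left-hand side subtracted from right-hand side; what is compared throughout is the reaction energy at B3LYP-D3(BJ)/def2-SVP in the gas phase; structures are not part of the comparison: reactants and products are those of B3LYP-D3(BJ)/def2-SVP, and so are the harmonic frequencies; in the free energies the temperature is 298.15 K and each molecule is an ideal gas at 1 atm; both reactions split one molecule into two; the entropy gained with the new free motion enters only the free energy, with a minus sign.

Taken in electronic energy, the reaction energy is 10.8 kcal/mol in the acetyl member's case and 9.0 kcal/mol in the methyl member's; the methyl member's reaction energy is the lower of the two, by 1.8 kcal/mol.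

The acetyl member's reaction energy in free energy amounts to -5.7 kcal/mol, the methyl member's to -7.4 kcal/mol, so that the methyl member lies 1.7 kcal/mol lower.

The difference, the methyl member's reaction energy less the acetyl member's, is what a formal exchange would cost or give: the methyl member's reaction forwards together with the acetyl member's backwards.

The acetyl member's reaction energy shifts by -16.5 kcal/mol between electronic energy and free energy; the methyl member's shifts by -16.4 kcal/mol; the difference was -1.8 kcal/mol and becomes -1.7 kcal/mol: a change of 0.1 kcal/mol.

For 365 pairs from 285 reactions of the class, 0.4 kcal/mol is the median size of a difference's change, 16.4 kcal/mol that of a reaction energy's shift; in eight pairs out of ten the change is 0.8 kcal/mol or less; for the 269 pairs that can be ranked in electronic energy, the ranking in free energy is the same in 248, reversed in none and too close to call in 21; that count includes this pair.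

Looking ahead to the next pair of this class, the difference in electronic energy serves as the estimate in free energy, to within 0.8 kcal/mol eight times out of ten; in 248 of the 269 ranked pairs the lower member stays the same; the 0.4 kcal/mol of a difference compares with 16.4 kcal/mol for a reaction energy on its own: at least double; the counts compare one setting with the other and give no verdict on the harmonic treatment.

In this pair the difference changes by 0.1 kcal/mol, within the rule's 0.8 kcal/mol; the methyl member stays the lower member, in electronic energy and in free energy.

How often such an estimate holds was counted on some computed cases of the class; for further cases it may hold less often.

The electronic reaction energies are better taken from ωB97M-V/def2-TZVP, which on the same geometries gives +20.2 kcal/mol for the acetyl member and +17.9 kcal/mol for the methyl member. In free energy that makes +3.7 kcal/mol for the acetyl member, which is uphill, not downhill.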